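`COc1ccc([C+]([CH:5]=[CH2:8])[CH:4]=[CH2:9])cc1>>COc1ccc(C2=[CH:4][CH2:9][CH2:8][CH+:5]2)cc1`

`c1cc([C+]([CH:5]=[CH2:8])[CH:4]=[CH2:9])co1>>c1cc(C2=[CH:4][CH2:9][CH2:8][CH+:5]2)co1`

As drawn, from left to right, either reaction is a 4 pi electrocyclic ring closure of a pentadienyl cation.

One swap separates the two structures: the 4-methoxyphenyl member has a 4-methoxyphenyl group on the central carbon of the chain, and the 3-furyl member has a 3-furyl group on that same carbon. Each reactant is an open-chain cation with its formal charge on that central carbon. Two vinyl arms hang off it, C5=C8 on one side and C4=C9 on the other, with C8 and C9 as the methylene ends. Labels and bond changes are shared by both reactions. The two ends join: C8-C9 forms. C8-C5 drops to a single bond, and C4-C9 drops to a single bond. Nothing breaks as drawn. The changed group sits on neither C8 nor C9, the atoms that gain a bond. Its carbon is bonded to C4 and C5, two bonds from each of those ends. Each product has a new carbocycle of five members, and the group stays attached to it. In that ring, a double bond runs from the group's carbon to C4, C9 and C8 are methylene carbons, and the formal charge stands on C5.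

One set of geometries, from B3LYP-D3(BJ)/def2-SVP, serves both kinds of energy, and the harmonic frequencies come from there too; the level and the medium stay the same throughout: B3LYP-D3(BJ)/def2-SVP, in the gas phase; two barriers that lie 1.0 kcal/mol or less apart count as too close to call; both members' barriers are counted from the reactant at its lowest located minimum; a zero-point-corrected energy holds the electronic energy and the zero-point energy of the harmonic vibrations.

The 4-methoxyphenyl member's barrier stands at 18.9 kcal/mol and the 3-furyl member's at 16.1 kcal/mol in electronic energy, a gap of 2.8 kcal/mol with the 3-furyl member as the lower.

In the zero-point-corrected energy the barrier is 18.1 kcal/mol for the 4-methoxyphenyl member and 15.4 kcal/mol for the 3-furyl member: the 3-furyl member has the lower one, by 2.7 kcal/mol.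

The change from electronic energy to the zero-point-corrected energy moves the 4-methoxyphenyl member's barrier by -0.8 kcal/mol and the 3-furyl member's by -0.7 kcal/mol; the gap, the 3-furyl member's barrier less the 4-methoxyphenyl member's, goes from -2.8 kcal/mol to -2.7 kcal/mol: a move of 0.1 kcal/mol.

For the 44 pairs counted in this class, which 31 reactions make up, a single barrier moves by a median of 0.6 kcal/mol, the gap of a pair by a median of 0.1 kcal/mol, signs left aside; eight of ten gaps keep within 0.3 kcal/mol; of the 39 pairs whose gap is called in electronic energy, the order is kept in the zero-point-corrected energy by 39, turned round by none and too close to call for none; this pair is one of those counted.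

For a further pair of this class, the gap in electronic energy stands for the gap in the zero-point-corrected energy, give or take 0.3 kcal/mol in eight cases of ten; a single barrier is another matter: its median move, 0.6 kcal/mol, is at least twice the gap's, 0.1 kcal/mol; how true the harmonic treatment is lies outside these numbers.

Worked on this pair: a move of 0.1 kcal/mol, within the 0.3 kcal/mol that eight of ten keep; the 3-furyl member has the lower barrier in electronic energy and in the zero-point-corrected energy alike: the order holds.

How often such an estimate holds was counted on some computed cases of the class; for further cases it may hold less often.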